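I begin with the bonds. The step pairs an iridium hydride with a fused diketone that carries an isopropyl group: `CC(C)[C@H]1CC[C@H]2C1=CC(=O)CC[C:1]2=[O:5].[IrH+:3]<-1<-2<-3<-4<-5([N:2](CC[NH2:7]5)S(C)(=O)=O)<-[c]5([c-]4([c]1([c]2([c]53C)C)C)C)C>>CC(C)[C@H]1CC[C@H]2C1=CC(=O)CC[C@H:1]2[OH:5].[Ir+:3]1<-2<-3<-4<-5([NH:7]CC[N:2]1S(=O)(=O)C)<-[c]1([c]2([c]5([c-]3(C)[c]41C)C)C)C`. As the drawing has it, C1-H3 and O5-H7 form while Ir3-H3 and N7-H7 break. The step is a transfer of two hydrogens, one from iridium and one from nitrogen, to a carbonyl group. Now I read the metal. In the starting complex Ir3 holds pentamethylcyclopentadienyl and a mesylated ethylenediamine. The sulfonyl group sits on N2, and N7 is the nitrogen that holds H7. C1 is the ring carbonyl carbon beside a ring-fusion carbon, and the other carbonyl belongs to the enone and stays untouched. A neural network potential named OrbMol v2 gave the coordinates and energies. I check the bookkeeping. The whole is neutral, as the charges drawn on the metal and on its ring cancel. At the start and at the end the two molecules lie together as a single complex.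

The forecaster had the structures, the type of step, the method and a remark on the start, and no number. The forecaster took the metal for electron-poor, with the sulfonyl group on N2 pulling charge away, which made H7 acidic and left H3 less eager to go, and it settled on a moderate barrier. It pictured a concerted but asynchronous transfer outside the metal's own ligands, with O5 accepting a hydrogen bond from H7 and the hydride reaching C1 ahead of the proton. It judged C1 more electrophilic than the conjugated carbonyl, yet it added some height for the adjacent ring hindering approach to the methylated ring, and it assumed the hydrogen bond was already in place at the first minimum. It weighed the new carbon-hydrogen and oxygen-hydrogen bonds against the lost metal hydride and an unsaturated amido centre, eased by donation from nitrogen and by the alcohol held to N7, and it arrived at a step a little uphill. From that it placed the hydride centrally or a little late along the path.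

Now the calculation. I take the geometry first. At the transition state the hydride lies nearer to carbon than to the metal but still bridges both, and the proton is on the move. I start with the metal and its hydride. Ir3-H3 runs from 1.60 Å at the start to 1.92 Å at the saddle point. The guess for Ir3-H3 at the saddle point, 1.74 Å, turned out 0.18 Å too short. Then I follow the same hydrogen onto carbon. C1-H3 moves from 1.23 Å in the transition state to 1.10 Å at the end. The guess of 1.50 Å for C1-H3 in the transition structure ended up 0.27 Å too long. I turn to the other hydrogen. N7-H7 goes from 1.02 Å at the start to 1.18 Å in the transition structure. The saddle-point length of O5-H7 is left out, as the method fixes it less well. O5-H7 is 0.98 Å at the end. I watch the carbonyl bond itself. O5-C1 is 1.33 Å at the saddle, against 1.21 Å at the start and 1.41 Å at the end. Then I check how the chelate holds the metal. At the start Ir3-N7 is 2.16 Å, at the saddle point 2.09 Å, at the end 1.98 Å. Ir3-N2 passes from 2.11 Å through 2.08 Å at the saddle to 2.01 Å. I look along both moving hydrogens. At the saddle point the angle Ir3-H3-C1 comes to 153°, and at the saddle point the angle N7-H7-O5 comes to 165°.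

OrbMol v2 imitates ωB97M-V/def2-TZVPD, and a small network trained at this level on like steps corrected its electronic energies. I turn to the energies now. Gas-phase electronic energy is meant, measured from the first minimum. The path takes a climb of 23.8 kcal/mol to the saddle point. Just one starting arrangement and conformer of the partners was followed. On the barrier the forecaster offered 10.0 kcal/mol, which is 13.8 kcal/mol too low. The step ends 8.9 kcal/mol above its start. For the end minus the start the forecast stood at 2.0 kcal/mol, 6.9 kcal/mol too low. That leaves a barrier that comes to 14.9 kcal/mol for the way back. I add one caveat for myself. The electronic energies hold no zero-point energy, while a hydrogen moves in this step.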